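In `CC[C:4]#[N+:7][S-:1].C/[CH:9]=[N:8]/c1ccccc1>>CC[C:4]1=[N:7][S:1][C@@H:9](C)[N:8]1c1ccccc1`, two bonds have to be made, C4-N8 and S1-C9. The drawing also has C4-N7 dropping to a double bond and N8-C9 dropping to a single bond. The step drawn here, read from left to right, is a 1,3-dipolar cycloaddition of a nitrile sulfide to an imine. Partner A is `CC[C:4]#[N+:7][S-:1]`, which bears S1, C4 and N7, and partner B is `C/[CH:9]=[N:8]/c1ccccc1`, which bears N8 and C9. An ethyl group sits on C4, a phenyl group on N8, and a methyl group and a hydrogen on C9. In partner A, N7 carries a formal positive charge and S1 a formal negative charge. The product is a five-membered ring, with neither of these formal charges left in the drawing.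

What has to be known? Do the new bonds advance at one pace, or does one run on alone? Where between the two ends does the saddle point lie? What does it cost to reach it, and which partner pays for that?

Begin with the geometry. The optimised structure has C4-N8 at 2.01 Å and S1-C9 at 2.70 Å at the transition state. For comparison, the path finishes with C4-N8 at 1.39 Å at the product end of the path and S1-C9 at 1.86 Å. Distances between different pairs of atoms leave the question of pace open, and bond orders are the next thing to ask for. The bond orders are of Wiberg's kind, in the IAO basis and the charges are IAO charges, at B3LYP-D3(BJ)/def2-SVP. The saddle point carries C4-N8 with a bond order of 0.35 at the transition state and S1-C9 with a bond order of 0.27. How far has each new bond come? Here C4-N8 stands at 31% of its change in bond order, and S1-C9 stands at 27% of its change in bond order. At the transition state, C4-N8 and S1-C9 are about equally far along, with a synchronicity of 0.94 at the transition state. And the multiple bonds of the two partners? The same structure has C4-N7 with a bond order of 2.19 at the transition state and N8-C9 with a bond order of 1.60. Where does this point lie along the path? The saddle point is early; the two forming bonds have made 29% of their change in bond order on average at the transition state.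

Now the height of the climb. The setting, unless another is named: electronic energy, B3LYP-D3(BJ)/def2-TZVP//B3LYP-D3(BJ)/def2-SVP, the gas phase, with a barrier measured from the separated molecules. The calculation arrives at a barrier of 1.1 kcal/mol in electronic energy above the separated molecules at B3LYP-D3(BJ)/def2-TZVP//B3LYP-D3(BJ)/def2-SVP in the gas phase. The same saddle point also has a barrier of 12.8 kcal/mol in electronic energy above the complex of the two partners at B3LYP-D3(BJ)/def2-TZVP//B3LYP-D3(BJ)/def2-SVP in the gas phase.

What does it cost to bend each partner into shape? In the computed structure, the electronic distortion energy of partner B at B3LYP-D3(BJ)/def2-SVP in the gas phase, 3.8 kcal/mol, is smaller than that of partner A, 18.0 kcal/mol. Against these costs stands an electronic interaction energy of -24.7 kcal/mol between the two distorted partners at the transition state at B3LYP-D3(BJ)/def2-SVP in the gas phase.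

Which partner gives electrons? Looking at the frontier orbitals, the gap from the HOMO of partner B to the LUMO of partner A at B3LYP-D3(BJ)/def2-SVP, 5.9 eV, is larger than the gap from the HOMO of partner A to the LUMO of partner B at B3LYP-D3(BJ)/def2-SVP, 4.7 eV.

Where does the step end? The ring closes with a reaction energy of -35.3 kcal/mol in electronic energy between the separate, relaxed molecules of the two sides at B3LYP-D3(BJ)/def2-TZVP//B3LYP-D3(BJ)/def2-SVP in the gas phase. For steps of this kind the more reliable ωB97M-V/def2-TZVP puts the reaction energy about 11 kcal/mol lower than B3LYP-D3(BJ)/def2-TZVP does, which would make it about -46 kcal/mol for this step.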